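Which bonds change in this step, and what does its barrier come to in two kinds of calculation?

The bonds to be made and broken are read off the labelled atoms of `C[C@@:9]1(Oc2ccccc2)[CH:5]=[CH:2][O:8]1>>C/[C:9](Oc1ccccc1)=[CH:5]\[CH:2]=[O:8]`. As drawn, from left to right, this step is a four-electron ring opening of a 2H-oxete.

Take the reactant. Its ring has four atoms, C9, C5, C2 and O8, joined by the single bonds O8-C9, O8-C2 and C5-C9 and by a double bond between C2 and C5. C9 is the saturated ring carbon and a stereocentre, with four different neighbours: O8, C5, a methyl group and a phenoxy group, whose oxygen ties a plain phenyl ring to C9. C5 and C2 each carry one hydrogen. O8 bears nothing beyond its two ring bonds.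

One bond breaks: O8-C9, the ring bond between the oxygen and the saturated carbon. That opens the ring, so O8 stays on C2 alone. No new bond joins atoms that were apart; the three other ring bonds change their order. O8-C2 rises to a double bond. C5-C9 rises to a double bond. C2-C5 drops to a single bond.

The product is an open chain. C9 keeps its methyl and phenoxy groups and now bears a double bond to C5, and C2, with its hydrogen and O8, is an aldehyde group on C5. As drawn, C2 stands cis to the methyl group across the C5-C9 double bond, and C9 is no longer a stereocentre.

On geometries from B3LYP-D3(BJ)/def2-SVP throughout: electronic energies in the gas phase, with barriers from the reactant at its lowest located minimum. -1.9 kcal/mol: by so much this step's barrier moves from B3LYP-D3(BJ)/def2-SVP, 11.1 kcal/mol, to B3LYP-D3(BJ)/def2-TZVP, 9.2 kcal/mol. For that change the class's median is -1.8 kcal/mol over 206 steps computed alike; eight of ten lie between -2.4 kcal/mol and -1.3 kcal/mol; this step lies inside that span. Add the class's median to a barrier at B3LYP-D3(BJ)/def2-SVP: in eight of ten or more of these steps the sum lay within 0.6 kcal/mol of the barrier at B3LYP-D3(BJ)/def2-TZVP; on a next step of the class allow for as much. For this step the sum is 9.3 kcal/mol and the barrier at B3LYP-D3(BJ)/def2-TZVP 9.2 kcal/mol: 0.1 kcal/mol apart, within the allowance.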